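The acetamido member: `CC(=O)/[CH:1]=[N+:8](/C)[O-:3].CC(=O)N[CH:2]=[CH2:4]>>CC(=O)N[C@@H:2]1[O:3][N:8](C)[C@@H:1](C(C)=O)[CH2:4]1`. The propyl member: `CC(=O)/[CH:1]=[N+:8](/C)[O-:3].CCC[CH:2]=[CH2:4]>>CCC[C@H:2]1[O:3][N:8](C)[C@H:1](C(C)=O)[CH2:4]1`. Each of the two reactions drawn here, read from left to right, is a 1,3-dipolar cycloaddition of a nitrone to an alkene.

Both the acetamido member and the propyl member start from the same nitrone. Its carbon C1 carries an acetyl group and a hydrogen and is joined by a double bond to N8; N8 bears a methyl group and a formal positive charge, and O3, singly bonded to N8, bears a formal negative charge. The partner in each member is a terminal alkene with the double bond C4-C2: C4 is an unsubstituted methylene end, and C2 carries one hydrogen and the one group that differs. In both members two bonds form, C1-C4 and O3-C2, and no bond breaks. C1-N8 and C4-C2 each drop to a single bond. The changed group stands on C2, an atom that gains a bond: in the acetamido member it is an acetamido group, attached to C2 through its nitrogen, and in the propyl member an unbranched propyl chain, attached through a methylene carbon. Each product is a neutral, saturated five-membered ring of O3, N8, C1, C4 and C2. The methyl group stays on N8, the acetyl group on C1 and the varied group on C2, while C4 is the ring methylene between C1 and C2.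

Electronic energy and the gas phase apply to every barrier here; one set of geometries, from B3LYP-D3(BJ)/def2-SVP, serves both levels; for either member a barrier is the height above the separated molecules; no lower barrier is named where the two lie within 1.0 kcal/mol. The members are compared by their endo transition states, and the exo ones are left out. The barriers at B3LYP-D3(BJ)/def2-SVP are 7.9 kcal/mol for the acetamido member and 9.1 kcal/mol for the propyl member; the acetamido member's is the lower by 1.2 kcal/mol. For the acetamido member the barrier at B3LYP-D3(BJ)/def2-TZVP is 13.5 kcal/mol, for the propyl member it is 13.6 kcal/mol: the two lie 0.1 kcal/mol apart, too close to call. Set against B3LYP-D3(BJ)/def2-SVP, B3LYP-D3(BJ)/def2-TZVP moves the acetamido member's barrier by +5.6 kcal/mol and the propyl member's by +4.5 kcal/mol; the gap between the two, counted as the propyl member's barrier less the acetamido member's, changes from +1.2 kcal/mol to +0.1 kcal/mol, by 1.1 kcal/mol. Among 348 counted pairs that 443 reactions of the class form, a gap moves by 0.5 kcal/mol in the median where a barrier moves by 5.6 kcal/mol (sizes alone), and by 1.0 kcal/mol or less in eight pairs of ten; where the gap is called at B3LYP-D3(BJ)/def2-SVP, in 252 pairs, the order holds at B3LYP-D3(BJ)/def2-TZVP in 223, turns in 2 and is too close to call in 27; the class's count takes in this pair too. If a further pair of this class is in question, take the gap at B3LYP-D3(BJ)/def2-SVP as the estimate of the gap at B3LYP-D3(BJ)/def2-TZVP, usually to within 1.0 kcal/mol; against a gap's 0.5 kcal/mol, a barrier's own median move is 5.6 kcal/mol: twice as much or more; the 1.0 kcal/mol comes from the spread of the gaps' moves and says nothing of the error of either level. With 1.1 kcal/mol, the move of this pair's gap lies beyond the allowance of 1.0 kcal/mol; the order of the two is called at B3LYP-D3(BJ)/def2-SVP and too close to call at B3LYP-D3(BJ)/def2-TZVP.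

How often such an estimate holds was counted on some computed cases of the class; for further cases it may hold less often.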